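Two structures, one silyl group on a ring: `CC(C)[C:5]1=[CH:4][C@H:7]([SiH3:6])[CH:8]=[CH:3]1>>CC(C)[C:5]1=[CH:3][C@@H:8]([SiH3:6])[CH:7]=[CH:4]1`. The forecaster thought at once that silicon would be a good migrating group here. It reasoned that the long, polarizable bond to carbon would allow this.

I check the drawing myself. The left ring has five carbons, in the sequence C5, C4, C7, C8, C3 and back to C5. C5 bears the isopropyl group. C7 bears the silyl group and one hydrogen. The double bonds stand at C5-C4 and C8-C3. Now the right side. The isopropyl group still stands on C5. The silyl group stands on C8, which bears one hydrogen. The double bonds stand at C7-C4 and C3-C5.

I list the changes. Si6-C7 breaks. Si6-C8 forms. C7-C4 rises to a double bond. C3-C5 rises to a double bond. C8-C3 drops to a single bond. C5-C4 drops to a single bond. That makes six entries, and I name the step.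

The step drawn here, read from left to right, is a [1,5]-sigmatropic shift of a silyl group around a cyclopentadiene ring.

Back to the forecaster's line of thought. The forecaster reasoned that the isopropyl group on C5 would stand two bonds from C7 through C4 and two bonds from C8 through C3. It concluded that reactant and product should be one constitution in mirror-image forms. It argued that this degeneracy would force a symmetric transition state. The forecaster concluded that the breaking and forming bonds should have identical lengths and that the transition state should stand exactly central. The forecaster judged that the isopropyl group would leave this symmetry untouched. It pictured silicon over the edge between C7 and C8 with both of its bonds stretched beyond a normal single bond, and it guessed one length for the pair. The forecaster judged that this bridging should ease the climb, and it guessed one figure for the barrier with the zero-point energy included.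

Now the calculation. I take geometry, then bonding, then charges, then energies, and I finish each item before I open the next.

The breaking bond starts out with Si6-C7 at 1.92 Å at the reactant end of the path. The optimised saddle point gives the same bond as Si6-C7 at 2.15 Å at the transition state. The forecast of 2.25 Å for Si6-C7 came out 0.10 Å too long, which counts as a hit.

I move to the incoming side, which shows Si6-C8 at 2.15 Å. The forecast of 2.25 Å for Si6-C8 came out 0.10 Å too long, which counts as a hit. The new bond settles with Si6-C8 at 1.92 Å at the product end of the path.

Lengths are done. I need a yardstick for the bonding now: the bond orders are of Wiberg's kind, in the IAO basis and the charges are IAO charges, at B3LYP-D3(BJ)/def2-SVP. The two silicon contacts carry a bond order of 0.43 for Si6-C7 at the transition state and a bond order of 0.43 for Si6-C8. Moving around the ring, two bonds carry a bond order of 1.34 for C7-C4 and a bond order of 1.34 for C8-C3. The other two carry a bond order of 1.42 for C3-C5 and a bond order of 1.42 for C5-C4.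

How far along is the shift? Counted bond by bond, Si6-C7 has covered 49% of the way to its product bond order, and Si6-C8 has covered 51% of the way to its product bond order. On average the two forming and breaking bonds stand at 50% of their change in bond order, and the step has a synchronicity of 0.99 at the transition state. The blind forecast that the transition state would be central holds: the transition state is central.

How many stages are there? The path has a single stage.

Charges next, atom by atom. Silicon carries a charge of 0.65 e on Si6 at the reactant end of the path, and then a charge of 0.68 e on Si6 at the transition state. The carbon that loses silicon has a charge of -0.35 e on C7 at the reactant end of the path, and then a charge of -0.24 e on C7 at the transition state. The carbon that receives it has a charge of -0.16 e on C8 at the reactant end of the path, and then a charge of -0.24 e on C8 at the transition state.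

Energies remain. I fix the convention before any figure: unless something else is named, an energy here is an electronic energy with zero-point energy at ωB97M-V/def2-TZVP on geometries from B3LYP-D3(BJ)/def2-SVP in the gas phase, and a barrier is counted from the minimum at the reactant end of the path. Between the two ends the calculation has a -0.1 kcal/mol reaction energy in electronic energy with zero-point energy between the minima at the two ends of the path at ωB97M-V/def2-TZVP//B3LYP-D3(BJ)/def2-SVP in the gas phase.

I look at the surrounding medium next. Going from the gas phase to the SMD (solvation model based on density) continuum model of acetonitrile at B3LYP-D3(BJ)/def2-SVP, in electronic energy, moves the barrier, counted from the reactant at its lowest located minimum, by 0.3 kcal/mol, which counts as about the same. Going from the gas phase to the SMD (solvation model based on density) continuum model of toluene at B3LYP-D3(BJ)/def2-SVP, in electronic energy, moves the barrier, counted from the reactant at its lowest located minimum, by 0.0 kcal/mol, which counts as about the same.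

My last question is the height of the barrier across the methods. With the saddle point and the minima on both sides kept as optimised at B3LYP-D3(BJ)/def2-SVP, the barrier in electronic energy with zero-point energy above the minimum at the reactant end of the path in the gas phase comes to 14.4 kcal/mol at B3LYP-D3(BJ)/def2-SVP, 15.2 kcal/mol at B3LYP/6-31G(d), 12.0 kcal/mol at M06-2X/def2-TZVP, 12.0 kcal/mol at PBE0-D3(BJ)/def2-SVP and 13.2 kcal/mol at ωB97M-V/def2-TZVP. The blind forecast of 14.0 kcal/mol for the barrier in electronic energy with zero-point energy above the minimum at the reactant end of the path at ωB97M-V/def2-TZVP//B3LYP-D3(BJ)/def2-SVP in the gas phase came out 0.8 kcal/mol too high, which counts as a hit.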